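`F[B-:2](F)([CH2:1][CH:7]=[CH2:9])[N+:5](C1OCCO1)=[CH2:8]>>F[B:2](F)[N:5](C1OCCO1)[CH2:8][CH2:9][CH:7]=[CH2:1]`

`CC(C)[N+:5]([B-:2](F)(F)[CH2:1][CH:7]=[CH2:9])=[CH2:8]>>CC(C)[N:5]([B:2](F)F)[CH2:8][CH2:9][CH:7]=[CH2:1]`

One class holds both reactions shown: taken from left to right as drawn, either one is a transfer of the allyl group from boron to the imine carbon within the adduct of an allylborane with an imine, over a ring of six, giving an aminoborane.

The single change between the two structures is the group on N5: a five-membered ring in the 1,3-dioxolan-2-yl member, an isopropyl group in the isopropyl member. On the left-hand side of each reaction stands one molecule in which B2 carries two fluorines, N5 and the allyl chain through C1, with a formal negative charge on B2 and a formal positive charge on N5. N5 is doubly bonded to the methylene carbon C8, and C7 is doubly bonded to the terminal carbon C9. On the right-hand side stands one molecule with no formal charges: N5 carries B2, C8 and the varied group, and a chain runs from C8 through C9 and C7 to C1. The bond C9-C8 is new on this side, and C1-B2 is gone. N5-C8 drops to a single bond, C9-C7 drops to a single bond, and C7-C1 rises to a double bond. The varied group is bound directly to N5 on both sides: through the ring carbon between the two oxygens in the 1,3-dioxolan-2-yl member, through the central carbon in the isopropyl member. N5 is an atom whose bonds change, and the group sits on it.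

Lower means more negative or less positive, and a lower member is named only where the two differ by more than 1.0 kcal/mol; the level B3LYP-D3(BJ)/def2-SVP and the gas phase are common to the four reaction energies; structures are not part of the comparison: reactants and products are those of B3LYP-D3(BJ)/def2-SVP, and so are the harmonic frequencies; a reaction energy is, for both members, the difference between the reactant and the product, each at its lowest located minimum, left-hand side subtracted from right-hand side; free energy is meant at 298.15 K, with each molecule as an ideal gas at 1 atm. For the reaction energy in electronic energy the calculation returns -27.1 kcal/mol for the 1,3-dioxolan-2-yl member and -22.6 kcal/mol for the isopropyl member: a difference of 4.5 kcal/mol, and the 1,3-dioxolan-2-yl member lies lower. Taken in free energy, the reaction energy is -25.6 kcal/mol in the 1,3-dioxolan-2-yl member's case and -21.4 kcal/mol in the isopropyl member's: a difference of 4.2 kcal/mol, and the 1,3-dioxolan-2-yl member lies lower. Subtracting the 1,3-dioxolan-2-yl member's reaction energy from the isopropyl member's gives the energy of a formal exchange: the isopropyl member's reaction forwards, the 1,3-dioxolan-2-yl member's backwards. On going from electronic energy to free energy the reaction energy of the 1,3-dioxolan-2-yl member shifts by +1.5 kcal/mol, the one of the isopropyl member by +1.2 kcal/mol; the difference between the two changes by 0.3 kcal/mol, from +4.5 kcal/mol to +4.2 kcal/mol. For this class the count runs over 182 pairs, which draw on 134 reactions: the median shift of a reaction energy is 1.7 kcal/mol in size, the median change of a difference 0.5 kcal/mol; eight in ten differences change by 0.9 kcal/mol or less; a lower member is named in electronic energy in 102 pairs; in free energy that member stays lower in 87, gives way in none, and the call is too close in 15; this pair is one of the pairs counted for the class. Given a further pair from this class, carry the difference in electronic energy over unchanged; eight times out of ten the difference in free energy lies within 0.9 kcal/mol of that; in 87 of the 102 ranked pairs the lower member stays the same; a difference changes by 0.5 kcal/mol in the median, a reaction energy on its own shifts by 1.7 kcal/mol: at least twice as much; agreement between the two settings is counted; the accuracy of the harmonic treatment is a separate matter. The rule, applied to this pair, misses by 0.3 kcal/mol, within the 0.9 kcal/mol allowed; the 1,3-dioxolan-2-yl member stays the lower member, in electronic energy and in free energy.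

How often such an estimate holds was counted on some computed cases of the class; for further cases it may hold less often.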